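Notes to self on this step. The forecaster saw the structures, the bonds that change, the level, the medium and the question, and it saw no number from the calculation. The reaction as drawn:

`CC[S@:6](=[O:4])[S:8][CH:7]1CCCC1>>CC[S:6][OH:4].C1CC[C:7](=[S:8])C1`

The step drawn here, read from left to right, is a syn elimination of a thiosulfinate over five centres, giving a thiocarbonyl compound and a sulfenic acid.

Reading the left side: S6 carries an ethyl group, a doubly bonded O4 and S8. S8 leads on to C7, a carbon of a five-membered carbon ring, and C7 carries H7. Reading the right side: the former H7 now sits on O4, O4 stays on S6, and S8 is doubly bonded to C7, which is still in its ring. The S6 fragment and the ring fragment have come apart. So the drawing asks for this: H7-O4 forms, H7-C7 breaks and S8-S6 breaks, while C7-S8 rises to a double bond and S6-O4 drops to a single bond.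

Now the forecast, kept apart from everything computed. The forecaster pictured O4 reaching over to H7 in a cyclic arrangement of five atoms: O4, S6, S8, C7 and H7. The forecaster reasoned that the long, weak sulfur-sulfur bond would make the step easy to enter. It expected the long bonds to sulfur to make the cyclic arrangement comfortable. Against that, the forecaster mistook the carbon-hydrogen bond, which is α to sulfur, for an ordinary unactivated one. It also thought the thiocarbonyl product would be not especially stable. From these points the forecaster inferred a value for the free energy of activation. On geometry, the forecaster expected the hydrogen transfer to have stretched the carbon-hydrogen bond at the saddle point. The sulfur-sulfur bond should have lengthened there too. The forecaster reasoned that bond breaking and forming would be balanced, so the transition state should sit centrally along the path.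

Now the calculation, starting with the energies. For these, here the level is ωB97M-V/def2-TZVP//B3LYP-D3(BJ)/def2-SVP in the gas phase, energies are told in free energy (harmonic, 1 M) and a barrier is measured from the minimum at the reactant end of the path, save where something else is named. How high is the climb? The calculation gives a 24.4 kcal/mol barrier above the minimum at the reactant end of the path, in free energy (harmonic, 1 M) at ωB97M-V/def2-TZVP//B3LYP-D3(BJ)/def2-SVP in the gas phase.

The blind forecast of 27.0 kcal/mol for the barrier in free energy (harmonic, 1 M) above the minimum at the reactant end of the path at ωB97M-V/def2-TZVP//B3LYP-D3(BJ)/def2-SVP in the gas phase turned out 2.6 kcal/mol too high.

The step as a whole carries a reaction energy of 5.2 kcal/mol between the minima at the two ends of the path, in free energy (harmonic, 1 M) at ωB97M-V/def2-TZVP//B3LYP-D3(BJ)/def2-SVP in the gas phase.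

A note on conventions before the bonds: the charges are IAO charges and the bond orders are of Wiberg's kind, in the IAO basis, at B3LYP-D3(BJ)/def2-SVP. The saddle point has a single imaginary frequency of 1214i cm-1. What moves in it? H7-O4 makes up 49% of the stretching of the three forming and breaking bonds in the imaginary mode, and H7-C7 makes up 51% of the stretching of the three forming and breaking bonds in the imaginary mode. S8-S6 makes up 0% of the stretching of the three forming and breaking bonds in the imaginary mode.

Next the lengths, carbon side of the transfer to begin with. The path starts with H7-C7 at 1.10 Å at the reactant end of the path and reaches H7-C7 at 1.35 Å at the transition state.

The forecast of 1.35 Å for H7-C7 turned out exactly right, which counts as a hit.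

On the oxygen side the optimised structure has H7-O4 at 1.24 Å, and the path ends with H7-O4 at 0.98 Å at the product end of the path. Then the sulfur-sulfur bond, which starts with S8-S6 at 2.22 Å at the reactant end of the path and stands at the saddle point with S8-S6 at 2.61 Å at the transition state.

The forecast of 2.70 Å for S8-S6 turned out 0.09 Å too long, which counts as a hit.

Bond orders at that same geometry: the hydrogen sits between a bond order of 0.45 for H7-O4 and a bond order of 0.44 for H7-C7. The bond order of H7-C7 at the transition state, 0.44, and that of S8-S6, 0.40, are about the same. The two bonds that stay in place show a bond order of 1.35 for C7-S8 at the transition state and a bond order of 1.10 for S6-O4.

Charges, each beside its own reactant value. The reactant has S6 with a charge of 0.94 e at the reactant end of the path and O4 with a charge of -0.80 e. The saddle point has S6 with a charge of 0.66 e at the transition state and O4 with a charge of -0.65 e. For the travelling hydrogen the path goes from H7 with a charge of 0.15 e at the reactant end of the path to H7 with a charge of 0.24 e at the transition state.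

Last question: how far has each bond come, and where does the saddle point sit? Along the path the bonds change in one stage, and along the path H7-O4 and S8-S6 change together. H7-O4 has made 55% of its change in bond order at the transition state, and H7-C7 has made 52% of its change in bond order. S8-S6 has made 47% of its change in bond order. At the transition state, H7-O4 and H7-C7 are about equally far along. On average the three forming and breaking bonds stand at 51% of their change in bond order at the transition state.

The blind forecast that the transition state would be central holds: the saddle point is central.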